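The reactant `CC(C)C[C@H:3]1[CH2:7][C@H:8]2[CH:9]=[CH:5][C@@H:1]1[CH:10]=[CH:2]2` is a bicyclic hydrocarbon whose only substituent is an isobutyl group, and that group sits on C3. C3 is bonded to the bridgehead carbon C1 and to the methylene carbon C7, and C7 is bonded in turn to the other bridgehead, C8. The two remaining bridges between C1 and C8 hold the drawn double bonds C2-C10 and C5-C9, so no heteroatom and no conjugating group stands near the reacting atoms. Written out with labels, the step is `CC(C)C[C@H:3]1[CH2:7][C@@H:8]2[CH:2]=[CH:10][C@H:1]1[CH:5]=[CH:9]2>>CC(C)C[CH:3]=[CH2:7].[cH:8]1[cH:2][cH:10][cH:1][cH:5][cH:9]1`.

The step drawn here, read from left to right, is a retro-Diels-Alder loss of an alkene from a bicyclooctadiene to an arene.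

Read from the drawing, C1-C3 and C8-C7 break and C3-C7 rises to a double bond. The six carbons C8, C2, C10, C1, C5 and C9 end up as the arene ring, and the isobutyl group stays on C3, now part of a terminal alkene.

The forecaster reasoned that both breaking single bonds must stretch considerably before the forming ring pays anything back. The forecaster thought that the alkyl group on C3 would ease the barrier slightly, and that nothing else in the molecule would accelerate the step further. The forecaster reasoned that the gain of the aromatic sextet would drive the reaction. It reasoned that two single bonds would be lost against one new double bond and that sextet, so the balance should run downhill. It judged that the balance would be somewhat tempered in electronic energy, since breaking two single bonds would cost more than the enthalpy balance suggests.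

Barriers are counted from the reactant at its lowest located minimum; unless something else is named they are given in electronic energy, in the gas phase, at ωB97M-V/def2-TZVP//B3LYP-D3(BJ)/def2-SVP. The saddle point of this step stands at a barrier in electronic energy above the reactant at its lowest located minimum at ωB97M-V/def2-TZVP//B3LYP-D3(BJ)/def2-SVP in the gas phase that comes to 35.2 kcal/mol.

The blind forecast of 37.0 kcal/mol for the barrier in electronic energy above the reactant at its lowest located minimum at ωB97M-V/def2-TZVP//B3LYP-D3(BJ)/def2-SVP in the gas phase came out 1.8 kcal/mol too high, which counts as a hit.

The path itself starts from a minimum of its own. Counted from there, the same saddle point carries a barrier in electronic energy above the minimum at the reactant end of the path at ωB97M-V/def2-TZVP//B3LYP-D3(BJ)/def2-SVP in the gas phase that comes to 34.0 kcal/mol.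

The next question is what the choice of functional and basis set does to one fixed set of structures. Keeping the structures of the saddle point and of the minima on both sides as B3LYP-D3(BJ)/def2-SVP gave them, the barrier in electronic energy above the reactant at its lowest located minimum in the gas phase is 28.3 kcal/mol at B3LYP-D3(BJ)/def2-SVP, 32.4 kcal/mol at M06-2X/6-311+G(d,p), 37.2 kcal/mol at ωB97X-D/def2-SVP, 35.1 kcal/mol at ωB97X-D/def2-TZVP and 35.2 kcal/mol at ωB97M-V/def2-TZVP. Set against the level of the geometry, the shifts can be stated one by one: first, going from B3LYP-D3(BJ)/def2-SVP to M06-2X/6-311+G(d,p)//B3LYP-D3(BJ)/def2-SVP, in electronic energy in the gas phase, raises the barrier, counted from the reactant at its lowest located minimum, by 4.1 kcal/mol. Next, going from B3LYP-D3(BJ)/def2-SVP to ωB97X-D/def2-SVP//B3LYP-D3(BJ)/def2-SVP, in electronic energy in the gas phase, raises the barrier, counted from the reactant at its lowest located minimum, by 8.9 kcal/mol. Last, going from B3LYP-D3(BJ)/def2-SVP to ωB97X-D/def2-TZVP//B3LYP-D3(BJ)/def2-SVP, in electronic energy in the gas phase, raises the barrier, counted from the reactant at its lowest located minimum, by 6.9 kcal/mol.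

There remains the place where the step leads, an alkene and an arene. The path ends give a -5.6 kcal/mol reaction energy in electronic energy between the minima at the two ends of the path at ωB97M-V/def2-TZVP//B3LYP-D3(BJ)/def2-SVP in the gas phase. The same two minima give a -11.1 kcal/mol reaction energy in electronic energy between the minima at the two ends of the path at B3LYP-D3(BJ)/def2-SVP in the gas phase. The separate molecules give a -1.9 kcal/mol reaction energy in electronic energy between the separate, relaxed molecules of the two sides at ωB97M-V/def2-TZVP//B3LYP-D3(BJ)/def2-SVP in the gas phase.

The blind forecast of -12.0 kcal/mol for the reaction energy in electronic energy between the separate, relaxed molecules of the two sides at ωB97M-V/def2-TZVP//B3LYP-D3(BJ)/def2-SVP in the gas phase came out 10.1 kcal/mol too low.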